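Start with what sits on the reacting atoms in `C/[N:6]=[N+:9](\C)[N-:1]c1cc(F)cc(F)c1.Br[C:5]#[CH:3]>>C[N:6]1[N:9](C)[N:1](c2cc(F)cc(F)c2)[C:5](Br)=[CH:3]1`. The left-hand partner is a chain of three nitrogens. N6 at one end carries a methyl group and is drawn with a double bond to N9. N9 in the middle carries the second methyl group and the formal plus charge. N1 at the other end carries the formal minus charge and an aryl ring, a phenyl with a fluorine on each of the two positions meta to N1. The two ends of the chain are different: a methyl on N6, an aryl on N1. The right-hand partner is a two-carbon alkyne with a different group at each end as well: C5 carries a bromine and C3 carries a hydrogen.

With two unlike ends on each partner, two pairings are possible on the page, and the drawn product has one of them. N6 is joined to C3, the carbon with the hydrogen, and N1 is joined to C5, the carbon with the bromine. The aryl group and the bromine end up on neighbouring ring atoms. Two new bonds form in this step, and each ties one end of the chain to one end of the alkyne. The product is a ring of five members, running N6, N9, N1, C5, C3 and back to N6. N6-N9 drops to a single bond. C3-C5 drops to a double bond, the one double bond in the ring. The drawn product has no formal charges: the plus on N9 and the minus on N1 are both gone. All three ring nitrogens keep their groups, a methyl on N6, a methyl on N9 and the aryl on N1. No atom leaves: the bromine and the hydrogen stay on their carbons, and the fluorines and the aryl ring are drawn unchanged on both sides.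

No structure was relaxed in a solvent: each number there rests on single points at the gas-phase geometries and is set against the gas phase; energies are electronic, at B3LYP-D3(BJ)/def2-SVP, the barrier counted from the complex of the two partners; 0.5 kcal/mol or less counts as about the same. The saddle point of this step is the structure in which the reacting atoms N6, N9, N1, C5 and C3 form a ring of five atoms. The calculation gives the ring closure a barrier of 17.2 kcal/mol in the gas phase. In the conductor-like model acetonitrile raises the barrier by 0.9 kcal/mol and toluene raises it by 0.5 kcal/mol: the second counts as about the same as in the gas phase. In SMD acetonitrile raises the barrier by 0.4 kcal/mol and toluene leaves it unchanged to the tenth of a kcal/mol: both count as about the same as in the gas phase. Which of the two continuum models is used, the conductor-like one or SMD, moves the barrier by no more than 0.5 kcal/mol for either solvent. Charges are IAO charges. The labelled atoms are the three chain nitrogens N6, N9 and N1 and the two alkyne carbons C5 and C3: at them N6-C3 and N1-C5 form, N6-N9 drops to a single bond, and C3-C5 drops to a double bond. At the transition state the labelled atoms bear 0.21 e less charge, signs aside, than at the reactant end of the path. In every 100 steps computed alike whose labelled atoms bear over 0.10 e less charge, signs aside, at the transition state, acetonitrile in the conductor-like model lowers the barrier in 31, raises it in 34 and leaves it about the same in 35: this step belongs to the 34 with the higher barrier; in SMD acetonitrile leaves this step's barrier about the same.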